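Let us start with what the drawing of `C([OH:1])[CH2:7][CH:8]=[O:3]` shows. O1 is a hydroxyl oxygen carrying H1, and it sits on a methylene carbon. That carbon is bonded to C7, which bears H7 among its hydrogens. C7 is in turn bonded to the aldehyde carbon C8, and C8 is doubly bonded to O3. On the other side of the arrow we have `C1[O:1][CH:7]1[CH2:8][OH:3]`, an epoxide with a hydroxymethyl group attached to one ring carbon.

Now we list what has to happen. C7-O1 forms, and that gives the three-membered ring of the product. O1-H1 breaks and O3-H1 forms, so the hydroxyl hydrogen ends up on the former carbonyl oxygen. C7-H7 breaks and C8-H7 forms, which moves a hydrogen from one carbon to its neighbour. C8-O3 drops to a single bond. All of this is drawn as one step, and at the saddle point the reacting atoms form a ring of six atoms.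

We have three bonds forming and two breaking in this single step. How high is the barrier for it? And how does the number differ when the energy is taken at another level?

Before any energy goes on the board we fix our convention: what follows is electronic energy at B3LYP-D3(BJ)/def2-SVP in the gas phase wherever nothing else is named, with each barrier counted from the minimum at the reactant end of the path. For the climb at the geometry's own level, the calculation finds a 76.5 kcal/mol barrier in electronic energy above the minimum at the reactant end of the path at B3LYP-D3(BJ)/def2-SVP in the gas phase. The far side of the step comes with a reaction energy of 24.8 kcal/mol in electronic energy between the minima at the two ends of the path at B3LYP-D3(BJ)/def2-SVP in the gas phase.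

Now the single points, one level after another. We write down an 81.0 kcal/mol barrier in electronic energy above the minimum at the reactant end of the path at M06-2X/def2-TZVP//B3LYP-D3(BJ)/def2-SVP in the gas phase. As for the shift, going from B3LYP-D3(BJ)/def2-SVP to M06-2X/def2-TZVP//B3LYP-D3(BJ)/def2-SVP, in electronic energy in the gas phase, raises the barrier, counted from the minimum at the reactant end of the path, by 4.5 kcal/mol. Beside it stands a reaction energy of 19.3 kcal/mol in electronic energy between the minima at the two ends of the path at M06-2X/def2-TZVP//B3LYP-D3(BJ)/def2-SVP in the gas phase.

The third level on the board yields a 79.3 kcal/mol barrier in electronic energy above the minimum at the reactant end of the path at ωB97M-V/def2-TZVP//B3LYP-D3(BJ)/def2-SVP in the gas phase. For the step as a whole we note a reaction energy of 22.1 kcal/mol in electronic energy between the minima at the two ends of the path at ωB97M-V/def2-TZVP//B3LYP-D3(BJ)/def2-SVP in the gas phase. Against our starting level, going from B3LYP-D3(BJ)/def2-SVP to ωB97M-V/def2-TZVP//B3LYP-D3(BJ)/def2-SVP, in electronic energy in the gas phase, raises the barrier, counted from the minimum at the reactant end of the path, by 2.8 kcal/mol.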